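The question is how high the barrier is, how long the two forming bonds are at the transition state, and what that transition state looks like, for the step `COC(=O)[c:7]1c(=O)o[cH:5][cH:8][cH:2]1.F[CH:9]=[CH2:4]>>COC(=O)[C@@:7]12C(=O)O[C@@H:5]([CH:8]=[CH:2]1)[CH2:4][C@H:9]2F`.

On seeing the structures, the forecaster pictured the pyrone ring as a four-carbon unit running from C7 through C2 and C8 to C5, with C9 and C4 as the two-carbon partner. As drawn, from left to right, this step is a Diels-Alder reaction of a 2-pyrone with an alkene. Partner A is `COC(=O)[c:7]1[cH:2][cH:8][cH:5]oc1=O`, which bears C2, C5, C7 and C8, and partner B is `[CH2:4]=[CH:9]F`, which bears C4 and C9.

The drawings give the starting points. C7 carries the ester group, C5 stands next to the ring oxygen, C9 carries the fluorine and C4 is the methylene end. C7-C9 and C5-C4 form as new bonds and close a bicyclic lactone. C9-C4, C7-C2 and C8-C5 each drop to a single bond, and C2-C8 rises to a double bond.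

The forecaster reasoned that C4 should be the more nucleophilic end of the alkene and that C5 should be the more electrophilic end of the ring unit. The forecaster expected these two atoms to pair up in the shorter of the two contacts at the saddle point. The forecaster assumed that C7 and C9 would match less well in their orbitals. It expected this weaker matching to leave C7-C9 considerably longer.

The barrier was weighed from two sides. The forecaster argued that the ester group on C7 and the lactone carbonyl should activate the ring. It reasoned that the loss of aromatic character in the ring and the limited reactivity of a fluoroalkene would push the other way. The forecaster concluded from this balance on one figure for the barrier.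

The look of the saddle point came last. The forecaster pictured forming bonds stretched beyond their final lengths in a ring that would already have lost much of its planarity. It concluded that the transition state should be central.

Now to the calculation. Along the path the bonds change in one stage, and the saddle point carries a single imaginary frequency of 540i cm-1. The optimised structure has C7-C9 measuring 2.32 Å at the transition state. The forecast of 2.45 Å for C7-C9 is 0.13 Å longer than the calculated value and counts as a hit. The other forming bond shows C5-C4 measuring 2.07 Å. The forecast of 2.15 Å for C5-C4 is 0.08 Å longer than the calculated value and counts as a hit. Set side by side, C7-C9 at the transition state, 2.32 Å, is longer than C5-C4, 2.07 Å. The path ends with C7-C9 measuring 1.56 Å at the product end of the path and C5-C4 measuring 1.54 Å.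

How far have the bonds come at the saddle point? The bond orders are of Wiberg's kind, in the IAO basis and the charges are IAO charges, at B3LYP-D3(BJ)/def2-SVP. The forming bonds stand at a bond order of 0.30 for C7-C9 at the transition state and a bond order of 0.46 for C5-C4. Within the ring of partner A the calculation has a bond order of 1.53 for C2-C8, a bond order of 1.31 for C7-C2 and a bond order of 1.29 for C8-C5. Partner B contributes a bond order of 1.44 for C9-C4. In the motion across the saddle point, C7-C9 makes up 34% of the stretching of the two forming bonds in the imaginary mode, and C5-C4 makes up 66% of the stretching of the two forming bonds in the imaginary mode. C7-C9 stands at 32% of its change in bond order at the transition state, and C5-C4 stands at 47% of its change in bond order. On average the two forming bonds stand at 39% of their change in bond order, with a synchronicity of 0.82 at the transition state. The blind forecast that the transition state would be central does not hold: this is an early transition state.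

The frontier orbitals and the flow of charge come next. Across the two molecules, the gap from the HOMO of partner A to the LUMO of partner B at B3LYP-D3(BJ)/def2-SVP, 7.2 eV, is larger than the gap from the HOMO of partner B to the LUMO of partner A at B3LYP-D3(BJ)/def2-SVP, 4.9 eV. At the saddle point, partner B has given up 0.09 e of charge at the transition state, and partner A has taken up 0.09 e of charge at the transition state.

That leaves the energies. Unless something else is named, barriers are counted from the separated molecules and given in electronic energy, in the gas phase, at B3LYP-D3(BJ)/def2-TZVP//B3LYP-D3(BJ)/def2-SVP. The step as a whole comes to a reaction energy that comes to -20.4 kcal/mol in electronic energy between the separate, relaxed molecules of the two sides at B3LYP-D3(BJ)/def2-TZVP//B3LYP-D3(BJ)/def2-SVP in the gas phase. On the question of the medium, the barrier, counted from the separated molecules, moves by 0.8 kcal/mol on the way from the gas phase into the SMD (solvation model based on density) continuum model of acetonitrile, at B3LYP-D3(BJ)/def2-SVP, in electronic energy: the two values count as about the same. For the height of the barrier itself, level after level on the same structures (the saddle point and the minima on both sides, from B3LYP-D3(BJ)/def2-SVP), the barrier in electronic energy above the separated molecules in the gas phase reads 14.6 kcal/mol at B3LYP-D3(BJ)/def2-SVP, 19.0 kcal/mol at M06-2X/def2-TZVP, 19.2 kcal/mol at ωB97M-V/def2-TZVP, 17.4 kcal/mol at ωB97X-D/def2-SVP and 19.5 kcal/mol at B3LYP-D3(BJ)/def2-TZVP. The blind forecast of 22.0 kcal/mol for the barrier in electronic energy above the separated molecules at B3LYP-D3(BJ)/def2-TZVP//B3LYP-D3(BJ)/def2-SVP in the gas phase lies 2.5 kcal/mol over the calculated value. This step's reaction energy is better taken from ωB97M-V/def2-TZVP, which on the same geometries gives -32.6 kcal/mol.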